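The forecaster could see the structures and the bonds that change. It could see no number of the calculation. I start from the same place, the reaction as drawn: `C1CC([C:6](/[CH:2]=[CH:4]\[CH3:8])=[O:9])C1>>C1CC(/[C:6](=[CH:2]/[CH:4]=[CH2:8])[OH:9])C1`.

The step drawn here, read from left to right, is a [1,5] sigmatropic shift of hydrogen from a methyl group, cis to the carbonyl group, to the oxygen of an enone or enal, giving a dienol.

I read the left side first. C6 carries the cyclobutane ring and a double bond to O9. C6 is also joined to C2. C2 is double-bonded to C4. C4 holds the methyl carbon C8, and H8 sits on C8. Now the right side. The former H8 sits on O9, and C6 is double-bonded to C2. I commit to the bookkeeping. H8-C8 breaks. H8-O9 forms. C8-C4 rises to a double bond. C2-C6 rises to a double bond. C4-C2 drops to a single bond. C6-O9 drops to a single bond.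

Now the forecaster's reasoning, step by step. The forecaster reasoned that the carbon-hydrogen bond at C8 would have to stretch considerably before the new oxygen-hydrogen bond could compensate. The forecaster judged the enone more stable than the dienol. It expected the step to climb by a moderate amount. The cyclobutyl group on C6 was thought to be a spectator that should not raise the barrier. The forecaster guessed a figure for the barrier and a length for each of the two bonds to H8. The forecaster pictured the bond to C8 well stretched and the bond to O9 close to its final length. It expected a late transition state, one lying closer to the dienol.

I turn to the calculation and fix my terms. Here the level is ωB97M-V/def2-TZVP//B3LYP-D3(BJ)/def2-SVP in the gas phase, energies are told in electronic energy and a barrier is measured from the minimum at the reactant end of the path, save where something else is named.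

How high is the climb? The calculation gives a barrier of 30.5 kcal/mol at ωB97M-V/def2-TZVP//B3LYP-D3(BJ)/def2-SVP in the gas phase, in electronic energy, above the minimum at the reactant end of the path. The blind forecast of 33.0 kcal/mol for the barrier in electronic energy above the minimum at the reactant end of the path at ωB97M-V/def2-TZVP//B3LYP-D3(BJ)/def2-SVP in the gas phase proved 2.5 kcal/mol too high. The dienol end of the path comes with a 9.7 kcal/mol reaction energy at ωB97M-V/def2-TZVP//B3LYP-D3(BJ)/def2-SVP in the gas phase, in electronic energy, between the minima at the two ends of the path. How many stages are there? The path has a single stage.

I take the breaking bond next. The path opens with an H8-C8 distance of 1.09 Å at the reactant end of the path. Next comes an H8-C8 distance of 1.39 Å at the transition state. The forecast of 1.40 Å for H8-C8 proved 0.01 Å too long, which counts as a hit.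

I move to the oxygen side. The optimised structure has an H8-O9 distance of 1.25 Å. The forecast of 1.22 Å for H8-O9 proved 0.03 Å too short, which counts as a hit. The journey of that bond closes with an H8-O9 distance of 0.97 Å at the product end of the path.

Distances are settled, so I need my terms for electrons. Charges are IAO charges and bond orders are Wiberg bond orders in the IAO basis, at B3LYP-D3(BJ)/def2-SVP.

I follow the migrating atom. H8 goes from a charge of 0.17 e on H8 at the reactant end of the path to a charge of 0.27 e on H8 at the transition state. The atom it leaves shows a charge of -0.40 e on C8 at the reactant end of the path and a charge of -0.46 e on C8 at the transition state. The atom it heads for shows a charge of -0.42 e on O9 at the reactant end of the path and a charge of -0.44 e on O9 at the transition state.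

Now the saddle point bond by bond. The chain of heavy atoms has a C8-C4 bond order of 1.39 and a C2-C6 bond order of 1.35. Its other two bonds stand at a C4-C2 bond order of 1.43 and a C6-O9 bond order of 1.40. The two bonds to H8 show an H8-O9 bond order of 0.42 and an H8-C8 bond order of 0.43.

How far has each of those two come? For the breaking bond, H8-C8 has made 55% of its change in bond order. For the forming bond, H8-O9 has made 50% of its change in bond order. Set side by side, at the transition state, H8-C8 and H8-O9 are about equally far along. On average the two forming and breaking bonds stand at 53% of their change in bond order at the transition state. On the look of the transition state, the blind forecast that the transition state would be late does not hold: this is a central transition state.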